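`COCC[C:1](C)([CH3:8])[Se@:3](C)=[O:5]`

Notes for later, on one step. Bonds in play: H8-O5 has to form, and H8-C8 and C1-Se3 have to break. In the drawing C8-C1 also rises to a double bond, and Se3-O5 drops to a single bond. The reaction as drawn: `COCC[C:1](C)([CH3:8])[Se@:3](C)=[O:5]>>COCC[C:1](C)=[CH2:8].C[Se:3][OH:5]`. As drawn, from left to right, this step is a selenoxide syn elimination.

Reading the left side atom by atom. C1 carries four groups: a methyl group, the carbon C8, the selenium atom Se3, and a chain of two methylene carbons that ends in a methoxy group. C8 is a methyl carbon, and H8 is one of its three hydrogens. Se3 carries C1, a methyl group of its own and O5, which is drawn with a double bond to it. So the atoms run H8, C8, C1, Se3, O5 in a line of bonds, and O5 has no drawn bond to H8 on the left. The right side is two separate molecules. One is `[CH2:8]=[C:1](C)CCOC`, with C1 and C8 now joined by the double bond and the methoxy chain still on C1. The other is `C[Se:3][OH:5]`, where Se3 keeps its methyl group and O5, and O5 carries the former H8. The chain and the methyl groups on C1 and Se3 change no bond in the drawing. Neither side has a formal charge.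

Conventions, once: unless the sentence names something else, read every energy as electronic energy at B3LYP-D3(BJ)/def2-SVP in the gas phase and every barrier as measured from the minimum at the reactant end of the path. Likewise, the charges are IAO charges and the bond orders are of Wiberg's kind, in the IAO basis. The path has a single stage.

Watch the distance from H8 to O5, then H8-C8 and C1-Se3. 25% into the stretch of the path in which the bonds change, the electronic energy at B3LYP-D3(BJ)/def2-SVP in the gas phase stands at 9.5 kcal/mol above the minimum at the reactant end of the path; H8-O5 is 1.78 Å long (bond order 0.10), H8-C8 is 1.12 Å long (0.84), C1-Se3 is 2.37 Å long (0.64).

How high does the energy reach at the transition state? The calculation gives a barrier that comes to 17.8 kcal/mol in electronic energy above the minimum at the reactant end of the path at B3LYP-D3(BJ)/def2-SVP in the gas phase. Right beside it stands a barrier that comes to 25.5 kcal/mol in electronic energy above the minimum at the reactant end of the path at ωB97M-V/def2-TZVP//B3LYP-D3(BJ)/def2-SVP in the gas phase.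

Where does the transition state lie on the way? 54% of the stretch of the path in which the bonds change lies before the transition state. Judged by how far the bond changes have come at the transition state, 49% on average (under 40% early, over 60% late), the transition state is central; the per cent of the stretch says where it lies on the way, which is another measure.

Further along, the same atoms again: H8, O5 and C8, then C1 and Se3. 98% into the stretch of the path in which the bonds change, the electronic energy at B3LYP-D3(BJ)/def2-SVP in the gas phase stands at 4.1 kcal/mol above the minimum at the reactant end of the path; H8-O5 is 0.99 Å long (bond order 0.80), H8-C8 is 1.93 Å long (0.07), C1-Se3 is 2.84 Å long (0.08). At 98% of that stretch the path is not yet at its end: the energy there lies 11.9 kcal/mol above the minimum at the product end of the path. The whole step has a reaction energy that comes to -7.8 kcal/mol in electronic energy between the minima at the two ends of the path at B3LYP-D3(BJ)/def2-SVP in the gas phase.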